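Start with what the drawing shows. The reactant `C[c:8]1[c:7](O)o[cH:3][c:4]1O` is a five-membered ring holding one oxygen and four carbons. The ring oxygen sits between C7 and C3. C7 carries a hydroxy group, C3 carries only a hydrogen. C8, next to C7, bears the methyl group, and C4, next to C3, bears the second hydroxy group. In the product `C[C:8]1=[C:4](O)[CH:3]2O[C:7]21O` C7 and C3 are joined across the ring, so the ring oxygen, C7 and C3 now make a three-membered ring, and C7, C8, C4 and C3 make a four-membered ring fused to it. C7-C3 forms. C7-C8 drops to a single bond, C4-C8 rises to a double bond, and C4-C3 drops to a single bond. The methyl group and one hydroxy group end up on the new double bond, the other hydroxy group on a carbon shared by both small rings.

A forecaster who saw only these structures reasoned as follows. The closure should count as a four-electron ring closure of the diene part, thermally forbidden in the sense that the ring imposes, and it should give up the stabilisation of the starting ring while building two small rings at once. The forecaster therefore expected a very high barrier. The hydroxy group on C7 was expected to take a few units off it by supporting positive character at that carbon in a polarized transition state, while the other two substituents were expected to matter little. With the product expected to lie very high, the forecaster reasoned that the transition state should be late, with the new bond largely made, and placed the forming bond length accordingly, between the distance across the starting ring and the final bond length.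

Now the calculation, at B3LYP-D3(BJ)/def2-SVP in the gas phase. On the course of events, the path runs in one stage. The saddle point has a single imaginary frequency of 504i cm-1, and C7-C3 makes up 100% of the motion in the imaginary mode. The geometry there shows C7-C3 at 1.89 Å at the transition state; for reference, this level gives C7-C3 at 1.46 Å at the product end of the path. How much of a bond is that? The bond-order analysis gives C7-C3 with a Wiberg bond order (IAO basis) of 0.44 at the transition state, and C7-C3 has come 40% of the way from its reactant to its product Wiberg bond order. Around the four-membered ring in the making one finds C7-C8 with a Wiberg bond order (IAO basis) of 0.97, C4-C8 with a Wiberg bond order (IAO basis) of 1.58 and C4-C3 with a Wiberg bond order (IAO basis) of 1.03. The charges speak to the question of polarization. The starting ring has C7 carrying an IAO charge of 0.37 e at the reactant end of the path and C3 carrying an IAO charge of -0.09 e. The saddle point has C7 carrying an IAO charge of 0.52 e at the transition state and C3 carrying an IAO charge of -0.23 e.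

Then the energies. This level gives a barrier of 83.6 kcal/mol in electronic energy above the minimum at the reactant end of the path, and a reaction energy of 61.5 kcal/mol in electronic energy.

That leaves the three guesses, one at a time. On the height of the climb: the forecast of 75.0 kcal/mol for the barrier in electronic energy came out 8.6 kcal/mol too low. On the forming bond: the blind forecast of 1.90 Å for C7-C3 at the transition state came out 0.01 Å too long, which counts as a hit. On where the saddle point sits along the path: the blind forecast that the transition state would be late does not hold: the transition state is early.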